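`CC(=O)[N-:6][N+:3](C)=[CH2:8].O=[N+]([O-])[CH:1]=[CH2:2]`

An acetyl group on N6 and a nitro group on C1 stand at the reacting atoms of the step `CC(=O)[N-:6][N+:3](C)=[CH2:8].O=[N+]([O-])[CH:1]=[CH2:2]>>CC(=O)[N:6]1[N:3](C)[CH2:8][C@H:1]([N+](=O)[O-])[CH2:2]1`. As drawn, from left to right, this step is a 1,3-dipolar cycloaddition of an azomethine imine to an alkene. The azomethine imine `[CH2:8]=[N+:3](C)[N-:6]C(C)=O` has a core that runs N6, N3, C8. N6 carries a formal negative charge and is bonded to the carbonyl carbon of the acetyl group. N3 carries a formal positive charge and a methyl group, and it is joined to C8 by a double bond. C8 is a methylene end with two hydrogens and no other substituent. The alkene `[CH2:2]=[CH:1][N+](=O)[O-]` is nitroethene, with two carbons joined by a double bond. C1 bears the nitro group and one hydrogen, and C2 is a methylene end. Two bonds form in this step. C8-C1 forms between the methylene end of the azomethine imine and the alkene carbon that bears the nitro group. N6-C2 forms between the nitrogen that bears the acetyl group and the methylene end of the alkene. C8-N3 drops to a single bond, and C1-C2 drops to a single bond. The product `CC(=O)N1C[C@@H]([N+](=O)[O-])CN1C` contains a saturated five-membered ring of two nitrogens and three carbons. Its ring nitrogens carry no formal charge; one bears the acetyl group and the other the methyl group. The ring carbon that bears the nitro group is drawn as a stereocentre with one configuration. The transition state of this step has the endo shape. Both barriers are electronic energies in the gas phase, counted from the complex of the two partners, on geometries from B3LYP-D3(BJ)/def2-SVP. From the separated molecules this step's barrier at B3LYP-D3(BJ)/def2-SVP reads -3.4 kcal/mol: the minus sign means that the saddle point lies below them; they first bind to a complex 6.1 kcal/mol below them, and from that complex the barriers here are counted. One caution: in a basis of this size each partner borrows the other's basis functions once the two are close, which lowers the complex and the transition state by a few kcal/mol against the separated molecules (basis-set superposition). This step's barrier is 2.7 kcal/mol at B3LYP-D3(BJ)/def2-SVP and 5.3 kcal/mol at ωB97M-V/def2-TZVP: it moves by +2.6 kcal/mol. Of its class 133 steps are computed alike: for them that move has a median of +3.7 kcal/mol, and eight of ten lie between +2.5 kcal/mol and +4.4 kcal/mol: this step lies inside that span. For a next step of this class computed alike: add the class's median to the barrier at B3LYP-D3(BJ)/def2-SVP and allow for 1.2 kcal/mol: in eight of ten or more of these steps the sum lay that near the barrier at ωB97M-V/def2-TZVP. For this step the sum is 6.4 kcal/mol and the barrier at ωB97M-V/def2-TZVP 5.3 kcal/mol: 1.1 kcal/mol apart, within the allowance; without the median added the miss is 2.6 kcal/mol; this step is itself among the 133 steps counted.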